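`C=[C:9]1[C:1](=O)[C:2](C)(C)[C:6]1(C)C`

C1-C2 and C6-C9 have to break and C2-C6 and C1-C9 have to become double bonds in `C=[C:9]1[C:1](=O)[C:2](C)(C)[C:6]1(C)C>>C[C:2](C)=[C:6](C)C.C=[C:9]=[C:1]=O`: how high is the barrier of that step?

In this step two carbon-carbon bonds break and two carbon-carbon single bonds become double bonds; the steps of its class, steps that start from one molecule, taken from two public data sets and computed anew, all share this pattern of bonds between the same elements. Membership goes by the changing bonds and by which of them share an atom, not by what else the molecule bears; the largest member has 10 non-hydrogen atoms.

Start with the one molecule on the left. It is a ketone built on a four-membered ring of carbon atoms, and the ring runs C1, C2, C6, C9 and back to C1. C1 is the carbonyl carbon: it bears the doubly bonded oxygen and has ring bonds to C2 and C9. C2 and C6 each carry two methyl groups and are joined to each other by a single bond. C9 stands between C1 and C6 and bears a methylene end through a double bond outside the ring. No hydrogen stands on any of the four ring atoms, and no atom carries a formal charge.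

Now take the ring apart. C1-C2 breaks, and this parts the carbonyl carbon from one of the carbons with two methyl groups. C6-C9 breaks across the ring from it, and this parts the other such carbon from the carbon with the methylene end. That leaves two pairs of ring atoms, C2 with C6 and C1 with C9. C2-C6 rises to a double bond, and the new alkene bears two methyl groups on each of its carbons. C1-C9 rises to a double bond, and the second product is an open chain of three carbons and an oxygen, joined by three double bonds in a row. At the saddle point the reacting atoms C1, C2, C6 and C9 form a ring of four atoms.

Measured from the minimum at the reactant end of the path, the two barriers share one level, B3LYP-D3(BJ)/def2-SVP, which also gave geometries and harmonic frequencies; the gas counts as ideal, 1 atm, 298.15 K; in this class one molecule passes through the saddle point. To reach a free energy of activation the electronic barrier is corrected for zero-point energy, for thermal enthalpy and, through minus the temperature times its change, for entropy. For this step the calculation gives 55.1 kcal/mol in electronic energy and 51.7 kcal/mol in free energy: its correction is -3.4 kcal/mol. The entropy term alone comes to -0.8 kcal/mol: a single molecule keeps its translation and nearly all its rotation on the way to the saddle point. In the 63 steps counted for this class the median correction is -3.3 kcal/mol, four in five from -5.0 kcal/mol to -1.7 kcal/mol; this step's correction lies inside that range. An estimate for a further step of the class: its electronic barrier with 3.3 kcal/mol taken off, give or take 1.7 kcal/mol; at least four counted steps in five bear that out. The rule's answer for this step is 51.8 kcal/mol, the calculated barrier 51.7 kcal/mol; they part by 0.1 kcal/mol: inside the margin.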